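The bonds at stake are read from `N#Cc1cccc(/[CH:1]=[CH:3]/[CH2:8][B:5](F)F)c1>>N#Cc1cccc([C@H:1]([CH:3]=[CH2:8])[B:5](F)F)c1`: B5-C1 forms and B5-C8 breaks. B5 carries two fluorine atoms and starts on the methylene carbon C8, while C1 is the alkene carbon that bears the aryl ring with its cyano group. As drawn, C8-C3 rises to a double bond and C3-C1 drops to a single bond. The product has C1 as a stereocentre, with hydrogen, B5, C3 and the aryl ring attached to it. The step drawn here, read from left to right, is a 1,3-borotropic shift of an allylboron compound.

How high is the saddle point between these two structures, and how does its height depend on the kind of energy and the level of theory quoted? What follows is electronic energy at ωB97M-V/def2-TZVP on geometries from B3LYP-D3(BJ)/def2-SVP in the gas phase, with each barrier counted from the reactant at its lowest located minimum, wherever nothing else is named. On that footing, the step has a barrier that comes to 32.1 kcal/mol in electronic energy above the reactant at its lowest located minimum at ωB97M-V/def2-TZVP//B3LYP-D3(BJ)/def2-SVP in the gas phase.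

The same saddle point can now be followed from one kind of energy to the next. With zero-point energy included, the step has a barrier that comes to 31.5 kcal/mol in electronic energy with zero-point energy above the reactant at its lowest located minimum at ωB97M-V/def2-TZVP//B3LYP-D3(BJ)/def2-SVP in the gas phase. The enthalpy scale shows a barrier that comes to 30.9 kcal/mol in enthalpy above the reactant at its lowest located minimum at ωB97M-V/def2-TZVP//B3LYP-D3(BJ)/def2-SVP in the gas phase. The harmonic treatment of free energy brings a barrier that comes to 34.4 kcal/mol in free energy (harmonic, 1 atm) above the reactant at its lowest located minimum at ωB97M-V/def2-TZVP//B3LYP-D3(BJ)/def2-SVP in the gas phase.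

The treatment of low modes after Grimme places the entropy of each vibration between that of a harmonic oscillator and that of a free rotor, nearer the rotor the softer the vibration, and keeps zero-point energy and enthalpy harmonic. With this treatment, the calculation finds a barrier that comes to 33.1 kcal/mol in free energy (low modes after Grimme, 1 atm) above the reactant at its lowest located minimum at ωB97M-V/def2-TZVP//B3LYP-D3(BJ)/def2-SVP in the gas phase.

The standard state is the remaining variable among the kinds of energy. The harmonic treatment at the other standard state yields a barrier that comes to 34.4 kcal/mol in free energy (harmonic, 1 M) above the reactant at its lowest located minimum at ωB97M-V/def2-TZVP//B3LYP-D3(BJ)/def2-SVP in the gas phase. Low modes after Grimme at that state yield a barrier that comes to 33.1 kcal/mol in free energy (low modes after Grimme, 1 M) above the reactant at its lowest located minimum at ωB97M-V/def2-TZVP//B3LYP-D3(BJ)/def2-SVP in the gas phase.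

The geometries now stay fixed while the level of theory changes. On the geometries optimised at B3LYP-D3(BJ)/def2-SVP, the saddle point's and those of the minima on both sides, the barrier in electronic energy above the reactant at its lowest located minimum in the gas phase comes to 33.0 kcal/mol at B3LYP-D3(BJ)/def2-SVP, 33.9 kcal/mol at B3LYP-D3(BJ)/6-31G(d), 28.2 kcal/mol at PBE0-D3(BJ)/def2-SVP, 32.3 kcal/mol at ωB97X-D/6-311+G(d,p) and 32.1 kcal/mol at ωB97M-V/def2-TZVP. Each of three levels can also be set beside the level of the geometries. With the basis set changed, going from B3LYP-D3(BJ)/def2-SVP to B3LYP-D3(BJ)/6-31G(d)//B3LYP-D3(BJ)/def2-SVP, in electronic energy in the gas phase, moves the barrier, counted from the reactant at its lowest located minimum, by 0.9 kcal/mol: the two values count as about the same. With the functional changed, going from B3LYP-D3(BJ)/def2-SVP to PBE0-D3(BJ)/def2-SVP//B3LYP-D3(BJ)/def2-SVP, in electronic energy in the gas phase, lowers the barrier, counted from the reactant at its lowest located minimum, by 4.8 kcal/mol. In the remaining comparison, going from B3LYP-D3(BJ)/def2-SVP to ωB97X-D/6-311+G(d,p)//B3LYP-D3(BJ)/def2-SVP, in electronic energy in the gas phase, moves the barrier, counted from the reactant at its lowest located minimum, by 0.7 kcal/mol: the two values count as about the same.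

What remains is where the step leads. The step has a reaction energy that comes to 6.7 kcal/mol in electronic energy between the minima at the two ends of the path at B3LYP-D3(BJ)/def2-SVP in the gas phase. The path shows a reaction energy that comes to 5.2 kcal/mol in electronic energy between the minima at the two ends of the path at ωB97M-V/def2-TZVP//B3LYP-D3(BJ)/def2-SVP in the gas phase.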